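What does this step do to the bonds of the ring, atom by atom?

Let us start from the drawing, `C[C:2]1=[CH:6][C:4](=O)[C@:8]1(C)c1ccoc1>>C/[C:2]([CH:6]=[C:4]=O)=[C:8](\C)c1ccoc1`. C8 carries a methyl group and a furan ring, joined through one of the furan's carbons. Its ring neighbour C4 carries the carbonyl oxygen. On its other side lies C2, which carries a methyl group, and C6, between C2 and C4, carries one hydrogen.

As drawn, from left to right, this step is an electrocyclic ring opening of a cyclobutenone to a vinylketene.

Take the left-hand molecule. It is a four-membered ring that holds a ketone carbonyl and one carbon-carbon double bond. C2 and C6 are the doubly bonded pair in it, and C8 is drawn as a stereocentre bonded to four carbon atoms.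

Now the right-hand molecule. It is an open chain running from C8 through C2 and C6 to C4 and on to the oxygen. To get there, C4-C8 breaks. C2-C8 rises to a double bond, and C6-C2 drops to a single bond. C4-C6 rises to a double bond as well, and this gives C4 two double bonds, one to C6 and one to oxygen: that end of the chain is the ketene. C8 has three neighbours on this side.

By reaction energy is meant the difference between the minima at the two ends of the path; one set of geometries, optimised at B3LYP-D3(BJ)/def2-SVP, serves both levels; the energies are electronic, in the gas phase. This step's reaction energy is -0.7 kcal/mol at M06-2X/def2-TZVP and 1.8 kcal/mol at ωB97M-V/def2-TZVP; that is a shift of +2.5 kcal/mol; the two levels give the reaction energy opposite signs. In this class, with 127 steps counted, the median shift is +2.6 kcal/mol and eight of ten fall between +2.1 kcal/mol and +3.4 kcal/mol; this step is among those counted and lies inside that span. On a further step of the class, its reaction energy at M06-2X/def2-TZVP plus 2.6 kcal/mol stands for the one at ωB97M-V/def2-TZVP, allowing 0.8 kcal/mol, that span's farthest reach from its median; it is the shift's spread that the margin measures: how near either level comes to the true value is another matter. For this step the rule yields -0.7 kcal/mol plus 2.6 kcal/mol, that is 1.9 kcal/mol, where ωB97M-V/def2-TZVP gives 1.8 kcal/mol, 0.1 kcal/mol away, inside the margin.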